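`[c:1]1([CH2:8][N:5]([C:7]([CH2:4][F:3])=[O:6])[c:2]2ccccc2Sc2ccccc2)c(ccc(OC)c1)OC`

The part that moves is the bond C7-N5, which joins the carbonyl carbon to the nitrogen in this amide: `[c:1]1([CH2:8][N:5]([C:7]([CH2:4][F:3])=[O:6])[c:2]2ccccc2Sc2ccccc2)c(ccc(OC)c1)OC`. No bond forms or breaks: this is a turn about the carbon-nitrogen bond of an N-aryl amide. N5 carries a dimethoxybenzyl group through C8 and an aryl ring through C2, and that ring bears a phenylsulfanyl group at its ortho position, while C7 carries the fluoromethyl carbon C4. A neural network potential named OrbMol v2 produced energies and coordinates. At the start C2 stands on the side of O6, and at the end C8 does.

The forecaster began from the axis C7-N5, where turning breaks the overlap between the nitrogen lone pair and the carbonyl. This loss was judged cheaper than in a simple dialkyl amide, since the lone pair was already partly shared with the aryl ring at C2, though the ortho sulfide twisted that ring away and limited the sharing, and since the bulky groups on nitrogen crowded the planar form and released some strain at the saddle point. The fluoromethyl group on C7 was taken to pull electrons from the carbonyl, strengthening the donation from nitrogen and raising the barrier slightly, while its small size added little resistance. The starting form placed the aryl beside O6, usually the less favoured arrangement for anilides, so the forecaster took the start to be probably the higher-lying rotamer, which trimmed the barrier. The gas phase offered no stabilisation of the more polar planar form, which lowered the barrier further. At the saddle point the forecaster pictured the nitrogen pyramidalising and the axis losing its double-bond character, stretching to a near-single length.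

Barriers count from the starting form, in gas-phase electronic energy. The computation shows a climb of 15.3 kcal/mol to the saddle point. The barrier rests on one initial conformer. For the barrier the guess was 15.0 kcal/mol, 0.3 kcal/mol too low. End minus start is 0.8 kcal/mol, too little to call one the lower. The potential approximates ωB97M-V/def2-TZVPD.

Turning to the geometry, at the start C7-N5 is 1.36 Å, at the saddle point 1.44 Å, at the end 1.37 Å. For the axis at the saddle point the guess, 1.44 Å, equals what was computed. At the start the sum of the three bond angles at N5 is 360°, at the saddle point about 340°, at the end 359°. At the transition state C7-O6 comes to 1.20 Å; it is 1.22 Å at the start and 1.21 Å at the end. The torsion O6-C7-N5-C8 reads 67° at the saddle, against about -170° at the start and about 0° at the end. The torsion O6-C7-N5-C2 reads -66° in the transition state, against about 10° at the start and about -170° at the end. At the transition state C2 and C8 straddle the carbonyl plane and lean toward O6. C8-N5 turns as well on the way: at the start the dihedral angle C1-C8-N5-C7 is about 110°, at the saddle point 153°, at the end about 120°. A turn about C7-C4 comes with the motion: the dihedral angle N5-C7-C4-F3 is about 50° at the start, 178° in the transition structure and about -175° at the end. Just one of the two paths over the top was followed.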